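`CC[C:3](Cn1c(CC(F)(F)F)nc2cc(Cl)c(Cl)cc21)=[O:6].[FeH2:1]<-1<-2(<-[P:7](C)(CC[NH:4]2CC[P]1(C)C)C)<-[C-]#[O+]`

Hydrides H1a and H1b sit directly on Fe1, alongside the nitrogen N4 and the phosphorus atoms of the ligand, and we write the whole step on the board: `CC[C:3](Cn1c(CC(F)(F)F)nc2cc(Cl)c(Cl)cc21)=[O:6].[FeH2:1]<-1<-2(<-[P:7](C)(CC[NH:4]2CC[P]1(C)C)C)<-[C-]#[O+]>>CC[C@H:3](Cn1c(CC(F)(F)F)nc2cc(Cl)c(Cl)cc21)[O-:6].[FeH+:1]<-1<-2(<-[C-]#[O+])<-[P](C)(CC[NH:4]2CC[P:7]1(C)C)C`. The ligands on Fe1 at the start include carbon monoxide and an amine pincer with two dimethylphosphino arms. Ethylene chains tie N4 to P7 and to its partner phosphorus, and N4 carries H4. The other partner is a ketone: C3 holds O6, an ethyl group and a methylene, and that methylene leads to a ring nitrogen of a benzimidazole with a trifluoroethyl group on its imidazole ring and chlorines on its benzene ring. The coordinates and energies were produced by a neural network potential, OrbMol v2.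

In the drawing C3-H1a forms, and Fe1-H1a breaks. In the finish drawing O6 carries a negative charge and Fe1 a positive charge, with H1b still on Fe1, and C3 is now a stereocentre. The drawing shows a hydride transfer from iron to a carbonyl carbon, which gives an ion pair.

The drawing leaves us several questions, and we write them on the board. Do the partners lie apart at the outset, or already against each other? Where does H1a sit at the top, between Fe1 and C3? Does H4 stay on N4 as O6 gains its charge? Does H1a lose all contact with Fe1 by the finish?

We take the outset first. At the start the two molecules form a single complex. Bond lengths at the start and the end are left out, as too few were checked.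

Now we move to the saddle and read its geometry. At the top C3-H1a measures 1.68 Å, and Fe1-H1a is 1.66 Å at the top. O6···H4 reads 1.86 Å at the top, and N4-H4 is 1.03 Å at the top. O6-C3 is 1.24 Å at the top, and Fe1-H1b is 1.54 Å at the top. Fe1-N4 is 2.07 Å at the top, and Fe1-P7 stands at 2.18 Å at the top.

Then we turn to the finish. At the end H1a still bridges to Fe1, although the drawing gives no bond. At the end H4 is still on N4 and holds O6, and the two ions lie together as a pair.

That leaves the energies, and we note first how they were obtained. OrbMol v2 imitates ωB97M-V/def2-TZVPD, and a small network trained at this level on similar steps corrected the electronic energies. All three points were computed with paired spins, as a singlet. What does the passage cost, and where does the step land? Gas-phase electronic energy is meant, measured from the starting minimum. The path from the complex passes through a saddle point 3.2 kcal/mol above the start. Just one starting conformer and arrangement of the partners was followed. The step ends 2.4 kcal/mol below its start. Electronic energies hold no zero-point energy, while a hydrogen moves in this step.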